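Start with what you can read off the drawing, and ask which groups sit on the reacting atoms of this step: `CO[C@@H:5]1[C:2](=O)[CH:3]=[C:4]1OC(F)(F)F>>CO/[CH:5]=[C:4](\OC(F)(F)F)[CH:3]=[C:2]=O`. What does C5 carry? It bears a methoxy group and one hydrogen, and it is the one stereocentre on the left-hand side. What sits on C2? Its carbonyl oxygen, joined by a double bond, and beyond that only its two ring neighbours, C3 and C5. C3 carries one hydrogen and no other group. C4 carries the trifluoromethoxy group, attached through its oxygen. So the methoxy group and the trifluoromethoxy group stand on neighbouring atoms, C5 and C4, and the carbonyl group stands next to the methoxy-bearing carbon.

Now read the left-hand molecule as a whole. `CO[C@@H:5]1[C:2](=O)[CH:3]=[C:4]1OC(F)(F)F` holds a four-membered ring of the carbons C2, C3, C4 and C5, with a double bond between C3 and C4. What is on the right? `CO/C=C(/C=C=O)OC(F)(F)F` holds no ring at all: it is an open chain of those same four carbons, with the oxygen of the carbonyl group at one end.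

The step drawn here, read from left to right, is an electrocyclic ring opening of a cyclobutenone to a vinylketene.

Which bond goes? C2-C5 breaks. It is the only bond drawn to break, and no new bond between two separate atoms forms anywhere. What becomes of the others? C2-C3 rises to a double bond, so C2 ends up with two double bonds, one to C3 and one to its oxygen. C4-C5 rises to a double bond as well. C3-C4 drops to a single bond. You can check this by walking along the chain on the right: C5, C4, C3, C2, and then the oxygen.

Where do the groups end up? Each stays on its own atom. The methoxy group is still on C5, which now carries it and one hydrogen on a carbon-carbon double bond. The trifluoromethoxy group is still on C4, the carbon between C5 and C3. C3 keeps its hydrogen, and C2 keeps its oxygen as the central carbon of the ketene unit. No atom leaves and none arrives.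

How far a bond has come means the share that it has made of its change in Wiberg bond order between the path's two ends; energies are electronic, at B3LYP-D3(BJ)/def2-SVP, in the gas phase, counted from the minimum at the reactant end of the path. The step has a barrier of 19.3 kcal/mol and a reaction energy of -2.9 kcal/mol. The saddle point has C2-C5 at 2.10 Å (bond order 0.40). The 632 steps of its class, computed alike, have a median of 59% for how far the breaking bond has come at the saddle point, and eight of ten lie between 56% and 63%; here it is 57%: this step lies at the lower edge of that span, within a point of its end. Halved at the median of their reaction energies, -1.5 kcal/mol, these steps show a median of 58% at the saddle points of the half with the lower reaction energies and of 60% in the other half: in this class the bonds have come less far at the saddle points of the steps with the lower reaction energies; this step is of the half with the lower reaction energies. Three classes computed alike, in the order of their median reaction energies, each with that median and with the median of how far the bonds have come at its saddle points: 166 steps of the kind a 1,3-dipolar cycloaddition of a nitrile ylide to an alkene: -61.9 kcal/mol, 23%; 251 steps of the kind a [2+2] cycloaddition of two ketenes to a 4-alkylidene beta-lactone (the diketene type): -30.8 kcal/mol, 33%; this step's own class, 632 steps: -1.5 kcal/mol, 59%. Within 4 points of the median of this step's class: there lie eight of ten or more of its steps, and so much a next step of the class has to allow for; less far the lower that next step's reaction energy. At the more reliable ωB97M-V/def2-TZVP the median reaction energy for the 1,3-dipolar cycloaddition of a nitrile ylide to an alkene would be about -70 kcal/mol in place of -61.9 kcal/mol.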